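`Cl/[CH:4]=[CH:8]\[CH:3]=[CH2:1].O=C1C=CC(=O)[CH:5]=[C:7]1F`

Notes to self, starting at the reacting atoms. On the diene, chlorine sits on the terminal carbon C4, while the other terminus, C1, is a methylene end; on the quinone, fluorine sits on C7, C5 carries a hydrogen, and each of these two ring carbons is bonded to a carbonyl carbon. The step as drawn: `Cl/[CH:4]=[CH:8]\[CH:3]=[CH2:1].O=C1C=CC(=O)[CH:5]=[C:7]1F>>O=C1C=CC(=O)[C@@H:5]2[C@H:4](Cl)[CH:8]=[CH:3][CH2:1][C@:7]12F`.

The step drawn here, read from left to right, is a Diels-Alder reaction.

The diene is a chlorobutadiene, a chain of four carbons in the sequence C1, C3, C8, C4, with double bonds at C1-C3 and C8-C4 and a single bond at C3-C8. The chlorine on C4 and the chain carbon C3 stand cis across the C8-C4 double bond. The other molecule is a fluorobenzoquinone: a six-membered ring with two carbonyl groups opposite each other and two ring double bonds, C7-C5 and one between two unlabelled carbons.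

Two bonds form: C1-C7 joins the methylene end to the fluorine-bearing carbon, and C4-C5 joins the chlorine-bearing carbon to the hydrogen-bearing carbon of the quinone. C1-C3, C8-C4 and C7-C5 each drop to a single bond, and C3-C8 rises to a double bond. The unlabelled ring double bond and both carbonyl groups stand unchanged in the product.

What is new in the product is a ring through C1, C3, C8, C4, C5 and C7, sharing C7-C5 with the old quinone ring. C7 now bears its fluorine and three carbons, and C4, C5 and C7 are drawn as stereocentres with set configuration.

The geometries come from B3LYP-D3(BJ)/def2-SVP; the barriers, electronic energies in the gas phase, count from the separated molecules. At B3LYP-D3(BJ)/def2-SVP this step's barrier is 17.5 kcal/mol, at B3LYP-D3(BJ)/def2-TZVP 22.0 kcal/mol: a move by +4.5 kcal/mol. Its class, 3,831 steps computed alike, has a median of +4.1 kcal/mol for that change, with eight of ten from +3.3 kcal/mol to +5.1 kcal/mol: this step lies inside that span. Add the class's median to a barrier at B3LYP-D3(BJ)/def2-SVP: in eight of ten or more of these steps the sum lay within 1.0 kcal/mol of the barrier at B3LYP-D3(BJ)/def2-TZVP; on a next step of the class allow for as much. For this step too the sum came within the allowance: 21.6 kcal/mol, 0.4 kcal/mol from its barrier at B3LYP-D3(BJ)/def2-TZVP.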